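Question: for the step `N#C[C:8]#[C:6][CH2:3][B:1]1OCCO1.C1CC1[CH:5]=[O:7]>>N#C[C:8](=[C:6]=[CH2:3])[C@H:5](C1CC1)[O:7][B:1]1OCCO1`, which bonds are new, which are gone, and what does the class of the step tell about a further step of that class?

In `N#C[C:8]#[C:6][CH2:3][B:1]1OCCO1`, a cyano group sits on C8, and C8 is triple-bonded to C6. C6 carries the methylene carbon C3, and C3 carries B1, a boron atom that is also bonded to two oxygens. The boron, those two oxygens and two methylene carbons make up a ring of five atoms. The partner, `[O:7]=[CH:5]C1CC1`, is an aldehyde: C5 bears one hydrogen and a cyclopropyl group and is double-bonded to O7.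

The step drawn here, read from left to right, is a propargylboration of an aldehyde, in which the far end of the triple bond takes the carbonyl carbon over a ring of six.

The product is `[CH2:3]=[C:6]=[C:8](C#N)[C@@H:5]([O:7][B:1]1OCCO1)C1CC1`. Two bonds are new: C8-C5 forms, and B1-O7 forms. One bond is gone: C3-B1 breaks, and B1 passes from C3 to O7. O7-C5 drops to a single bond. The triple bond C8-C6 drops to a double bond, and C6-C3 rises to a double bond, which gives an allene with C3 as its methylene end. C8 is now bonded to three carbons: the cyano carbon, C6 and C5. C5 now bears four different groups, namely hydrogen, the cyclopropyl group, O7 and C8, and it is drawn with one defined configuration. B1 now bears three oxygens and no carbon.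

All energies are electronic energies in the gas phase; a reaction energy is the difference between the separate, relaxed molecules of the two sides; both levels are run on one set of geometries, from B3LYP-D3(BJ)/def2-SVP. At B3LYP-D3(BJ)/def2-SVP this step's reaction energy is -37.4 kcal/mol; at ωB97M-V/def2-TZVP it is -37.3 kcal/mol: the reaction energy shifts by +0.1 kcal/mol. For this class (48 counted steps), the median shift is +3.6 kcal/mol and eight of ten fall between +2.8 kcal/mol and +4.7 kcal/mol; among those counted, this step lies under that span. Given a further step of the class, add 3.6 kcal/mol to its reaction energy at B3LYP-D3(BJ)/def2-SVP to estimate the one at ωB97M-V/def2-TZVP, allowing 1.1 kcal/mol, that span's farthest reach from its median; that margin is on the change of level alone. Worked on this step, -37.4 kcal/mol plus 3.6 kcal/mol makes -33.8 kcal/mol; at ωB97M-V/def2-TZVP the calculation gives -37.3 kcal/mol, 3.5 kcal/mol away, outside the margin; without the median shift the two values lie 0.1 kcal/mol apart: on this step the rule widens the gap.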